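The bonds to be made and broken are read from `Cc1c[n:8][c:1]([N:5]=[N+:7]=[N-:3])s1>>Cc1c[n:8]2[c:1](s1)[n:5][n:7][n:3]2`: N8-N3 is the one new bond, joining the ring nitrogen of the reactant to the terminal nitrogen of its azide chain.

The step drawn here, read from left to right, is an azide-tetrazole ring closure.

No atom parts from a partner: N8-C1 and N5-N7 each drop to a single bond, and C1-N5 rises to a double bond. The reactant is a five-membered thiazole ring with a methyl group on the carbon next to sulfur. C1 stands between the sulfur and N8, and it carries the azide chain through N5. N7 is the central nitrogen of that chain, with the formal positive charge, and N3 bears the formal negative charge. The product is a bicycle in which a five-membered tetrazole ring of four nitrogens and one carbon is fused to the thiazole ring. C1 and N8 are the two atoms shared by the rings, and N8 now has three ring bonds. The product is drawn with no formal charges.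

All energies are electronic energies in the gas phase; each reaction energy is taken between the reactant and the product, each at its lowest located minimum; both levels are run on one set of geometries, from B3LYP-D3(BJ)/def2-SVP.

For this step the calculation gives a reaction energy of 1.1 kcal/mol at M06-2X/def2-TZVP and of -1.8 kcal/mol at ωB97M-V/def2-TZVP; the shift is -2.9 kcal/mol; the two levels give the reaction energy opposite signs.

In this class, with 401 steps counted, the shift has a median of -2.4 kcal/mol, eight of ten from -2.9 kcal/mol to -2.2 kcal/mol; this step is among those counted and lies at the lower end of that span.

With a further step of this class in hand, the reaction energy at ωB97M-V/def2-TZVP is estimated as the one at M06-2X/def2-TZVP less 2.4 kcal/mol, usually to within 0.5 kcal/mol (how far that span reaches from its median); it is the shift's spread that the margin measures: how near either level comes to the true value is another matter.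

Applied to this step, the rule turns 1.1 kcal/mol into -1.3 kcal/mol (less 2.4 kcal/mol); the calculation at ωB97M-V/def2-TZVP has -1.8 kcal/mol; the two values lie 0.5 kcal/mol apart, inside the margin.

How often such an estimate holds was counted on some computed cases of the class; for further cases it may hold less often.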